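We begin with the bond that forms and the bond that breaks, and we put the whole step on the board: `[Pd+:3](<-[P:4](C1CCCCC1)(C1CCCCC1)C1CCCCC1)([c:6]1c(c(ccc1)-n1cccc1)[C@H]1C(=O)NC(=O)O1)<-[OH:5][B-:2](O)([c:1]1cccs1)O>>[Pd:3](<-[OH:5][B:2](O)O)(<-[P:4](C1CCCCC1)(C1CCCCC1)C1CCCCC1)([c:1]1sccc1)[c:6]1cccc(c1[C@H]1C(NC(=O)O1)=O)-n1cccc1` C1 leaves B2 for Pd3. In kind, the step is a transmetalation from a bound boronate. The drawing leaves it out, but C1 bridges B2 and Pd3 from the start. Pd3 carries tricyclohexylphosphine through P4. Palladium also holds C6 of a benzene ring, and that ring carries an oxazolidinedione ring on the neighbouring carbon and, one carbon further along, a pyrrole ring attached through nitrogen. O5 ties B2 to Pd3, and B2 also holds its hydroxyl groups and the thienyl ring through C1. Behind energies and geometries stands a neural network potential named OrbMol v2.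

The forecaster saw only the drawing and took the cationic palladium to have an open site facing C1, with the hydroxyl bridge through O5 holding the thienyl group in a ring of Pd3, O5, B2 and C1 that was already pre-organized. Little reorganization seemed necessary. The anionic boron polarized its bond to C1 toward carbon, and the electron-rich thienyl ring could reach the metal with its pi cloud, which pointed to an easy transfer and a low barrier, held up a little by ring strain and by the phosphine crowding the aryl group on C6. At the saddle point the forecaster pictured C1 tilted, the Pd3-C1 bond almost formed and the C1-B2 bond stretched only part of the way, with boron starting toward trigonal geometry. The step looked clearly downhill, since the charge separation between metal and boronate collapsed, a strong metal-carbon bond formed, neutral boric acid stayed attached through O5 and boron regained planarity. Against this the forecaster weighed the weakening of the oxygen donor once the new carbon sat opposite P4.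

Now we turn to the calculation. The potential imitates ωB97M-V/def2-TZVPD. We take the energies first. Gas-phase electronic energy is meant, counted from the starting form. The path climbs to a saddle point 11.7 kcal/mol above the start. The path began from a single initial conformer. On the barrier the forecaster named 9.0 kcal/mol, which is 2.7 kcal/mol too low. The step ends 1.1 kcal/mol below its start. For end minus start the guess stood at -17.0 kcal/mol, 15.9 kcal/mol too low. We also read a barrier of 12.8 kcal/mol for the way back.

Then we turn to the geometries. Where does the migrating carbon sit along the path? Pd3-C1 comes to 2.14 Å at the saddle point, against 2.37 Å in the first minimum and 2.03 Å in the second minimum. For the forming bond at the transition state the guess came to 2.25 Å, 0.11 Å too long. How far has the old bond gone by the top? C1-B2 is 1.65 Å in the first minimum and 2.02 Å at the saddle point. The guess of 1.85 Å for the breaking bond at the transition state proved 0.17 Å too short. Around Pd3, C1 faces P4 and O5 faces C6 at the saddle. What does boron do along the way? In the first minimum B2-O5 is 1.54 Å, at the transition state 1.46 Å, in the second minimum 1.40 Å, and in the first minimum the sum of the three oxygen-boron-oxygen angles at B2 is 331°, at the transition state 344°, in the second minimum 360°. What about the aryl group on C6, which stays on the metal throughout? Pd3-C6 is 1.99 Å in the first minimum, 1.98 Å in the transition state and 1.98 Å in the second minimum. The angle C6-Pd3-O5 passes from 167° in the first minimum to 164° at the saddle and to 162° in the second minimum. We close the board with the limits of the calculation. Only this step of the coupling was computed, starting from the bound boronate.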